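The drawing shows the two reactants and the product: `c1(Cl)cccc(Cl)c1N(c1ccc2ncnc(c2c1)N)C[C:5]#[CH:1].[N-:6]=[N+:2]=[N:4]C1CCCCC1>>C1CCC(CC1)[n:4]1[cH:1][c:5]([n:6][n:2]1)CN(c1c(Cl)cccc1Cl)c1ccc2c(c(N)ncn2)c1`. In the substrate, a methylene group joins a tertiary amine nitrogen to the alkyne, with C5 as the internal alkyne carbon and C1 as the terminal one that bears a hydrogen. The same nitrogen bears a dichlorophenyl ring and a fused ring system with an amino group. In the cyclohexyl azide, N4 stands on the cyclohexyl ring, N2 is the central nitrogen and N6 the terminal one. In the product, C1 is bonded to N4 and C5 to N6. The product holds a five-membered triazole ring.

As drawn, the step is a cycloaddition of an azide to a terminal alkyne that gives the 1,4-triazole.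

What would the barrier be, judged from the structures? The forecaster was shown the structures, the bonds that change, the method and the questions, and no number. The forecaster reasoned that neither partner was activated. It thought that the methylene carbon exerted only a mild inductive pull on the alkyne. The forecaster assumed that the cyclohexyl group was a simple electron-donating alkyl substituent. It judged that the dichlorophenyl and quinazoline groups stood away from the reacting centre and that they would touch the barrier only through weak dispersion contact with the cyclohexyl ring. It expected the cost of distorting the two nearly linear units to be the main part of the barrier. It reasoned that much of a free energy barrier would be entropic, so the electronic barrier from separated molecules should be lower. It expected dispersion attraction between the large partners to lower that barrier further. The forecaster concluded with one figure for the barrier.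

And the forming bonds at the saddle point? It thought that N6 carried much of the azide's reactive density, although it had to reach the substituted carbon C5. It expected the secondary alkyl group on N4 to keep that nitrogen farther from C1. C5-N6 should therefore be the shorter forming bond at the transition state, and C1-N4 should be the longer.

OrbMol v2 (a neural network potential) provided both geometries and energies. The potential was trained to match ωB97M-V/def2-TZVPD. A small network taught on like steps at the potential's target DFT level corrected both geometries and energies. Throughout, numbers mean gas-phase electronic energy, measured from the separate molecules.

How large is the barrier? This step has an activation barrier of 16.4 kcal/mol. The blind forecast of 17.0 kcal/mol for the barrier lay 0.6 kcal/mol too high. The whole step carries a -80.2 kcal/mol reaction energy between the separate, relaxed molecules of both sides. One initial conformer underlies the barrier.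

How far have the bonds changed at the saddle point? For this question, Wiberg bond orders and charges were computed with GFN2-xTB. The new bonds show a bond order of 0.26 for C1-N4 at the saddle point and a bond order of 0.26 for C5-N6. On the alkyne side the calculation gives a bond order of 2.59 for C1-C5. The azide unit shows a bond order of 1.49 for N4-N2 and a bond order of 2.05 for N2-N6.

What remains is the lengths. The product ring has C1-N4 measuring 1.35 Å at the path's product end and a C5-N6 distance of 1.36 Å at the product end.

The optimised transition state has C1-N4 at 2.13 Å at the saddle point. The guess of 2.20 Å for C1-N4 turned out 0.07 Å too long.

The other new bond stands at a C5-N6 distance of 2.17 Å in the transition structure. The forecast of 2.08 Å for C5-N6 was 0.09 Å too short.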